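`C[Se@@:4](=[O:1])[CH2:9]/[CH:6]=[CH:8]/c1ccccc1Cl>>C[Se:4][O:1][C@H:8](c1ccccc1Cl)[CH:6]=[CH2:9]`

`C[Se@@:4](=[O:1])[CH2:9]/[CH:6]=[CH:8]/c1cccc(Cl)c1>>C[Se:4][O:1][C@H:8](c1cccc(Cl)c1)[CH:6]=[CH2:9]`

The pair shown is made of two reactions of a single class: each time, from left to right as drawn, a [2,3]-sigmatropic rearrangement of an allylic sulfoxide or selenoxide (the Mislow-Evans type).

The single change between the two reactions lies in the aryl group on C8: the 2-chlorophenyl member carries its chlorine on the ring carbon next to the one bonded to C8, and the 3-chlorophenyl member carries it on the neighbouring ring carbon beyond that one. On the left-hand side of each reaction stands an allylic selenoxide, in which Se4 bears a methyl group, O1 and C9, while C9 is bonded to C6 and C6 is joined to C8 by the double bond. On the right-hand side stands an isomer in which Se4, with its methyl group, is joined through O1 to C8, and C8 bears the aryl group, a hydrogen and C6, the inner carbon of a terminal vinyl group ending in C9. In both reactions the right-hand side has the new bond C8-O1, and C9-Se4 is lost. C6-C9 rises to a double bond, C8-C6 drops to a single bond, and Se4-O1 drops to a single bond. On either side the aryl group stands directly on C8, an atom whose bonds change, and its chlorine stands on the ring, off the atoms whose bonds change.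

A difference of 1.0 kcal/mol or less is too close to call; above that, the lower reaction energy is the more negative or less positive one; what is compared throughout is the electronic reaction energy at B3LYP-D3(BJ)/def2-SVP; the four numbers rest on the structures optimised in the gas phase; either member's reaction energy is a difference between the reactant and the product, each at its lowest located minimum: right-hand side less left-hand side.

In the gas phase the 2-chlorophenyl member shows a reaction energy of -15.9 kcal/mol, the 3-chlorophenyl member one of -13.6 kcal/mol; the two differ by 2.3 kcal/mol, with the 2-chlorophenyl member the lower.

In a conductor-like polarizable continuum model of toluene, -13.2 kcal/mol is computed as the reaction energy of the 2-chlorophenyl member, -11.3 kcal/mol as that of the 3-chlorophenyl member: the 2-chlorophenyl member is lower in reaction energy by 1.9 kcal/mol.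

The difference, the 3-chlorophenyl member's reaction energy less the 2-chlorophenyl member's, is what a formal exchange would cost or give: the 3-chlorophenyl member's reaction forwards together with the 2-chlorophenyl member's backwards.

Between the gas phase and the conductor-like model of toluene the shifts in reaction energy are +2.7 kcal/mol for the 2-chlorophenyl member, +2.3 kcal/mol for the 3-chlorophenyl member; the difference reads +2.3 kcal/mol in the gas phase and +1.9 kcal/mol in the conductor-like model of toluene and so changes by 0.4 kcal/mol.

In this class, where 66 pairs of 59 reactions are counted, this change of medium shifts a reaction energy by 2.4 kcal/mol and the difference within a pair by 0.2 kcal/mol, median sizes; in eight pairs out of ten the difference changes by at most 0.5 kcal/mol; 39 pairs can be ranked in the gas phase, and in the conductor-like model of toluene the ranking is unchanged in 29, reversed in none and lost, as too close, in 10; this pair was itself counted for the class.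

Looking ahead to the next pair of this class, take the difference in the conductor-like model of toluene to be its value in the gas phase: within 0.5 kcal/mol of that value eight times out of ten; in 29 of the 39 ranked pairs the lower member stays the same; single reaction energies are shifted at least twice as much, 2.4 kcal/mol against 0.2 kcal/mol in the median; the counts compare one setting with the other and give no verdict on the continuum model.

For this pair the rule is off by 0.4 kcal/mol, a miss within the 0.5 kcal/mol that covers eight pairs in ten; the 2-chlorophenyl member stays the lower member, in the gas phase and in the conductor-like model of toluene.

How often such an estimate holds was counted on some computed cases of the class; for further cases it may hold less often.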